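`CO/[CH:3]=[CH:1]/[CH:8]=[CH:6]/C.C[C:9]#[C:7]C#N>>CO[C@@H:3]1[CH:1]=[CH:8][C@H:6](C)[C:7](C#N)=[C:9]1C`

`COC/[CH:3]=[CH:1]/[CH:8]=[CH:6]/C.C[C:9]#[C:7]C#N>>COC[C@@H:3]1[CH:1]=[CH:8][C@H:6](C)[C:7](C#N)=[C:9]1C`

The pair shown is made of two reactions of a single class: each time, from left to right as drawn, a Diels-Alder reaction with an alkyne as the dienophile.

The single change between the two structures is a methylene group between C3 and the oxygen atom, present in the methoxymethyl member and absent from the methoxy member. On the left-hand side of each reaction stand two molecules. One is an open chain of the four carbons C3, C1, C8 and C6, with double bonds at C1-C3 and C6-C8 and a methyl group on C6. The other is the alkyne, with a triple bond at C7-C9, a cyano group on C7 and a methyl group on C9. On the right-hand side of each stands one molecule, with a six-membered ring of C3, C1, C8, C6, C7 and C9. Two bonds form, C6-C7 and C3-C9. C1-C3 and C6-C8 each drop to a single bond, C8-C1 rises to a double bond, and C7-C9 drops to a double bond. No pair of bonded atoms on the left-hand side is parted. On both sides the changed group stands on C3, an atom whose bonds change. In the methoxy member the oxygen is bonded to C3; in the methoxymethyl member the methylene carbon is bonded to C3, and the oxygen sits one atom further off.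

Reactants and products keep their gas-phase structures, and the solvent model is applied to these in a single-point calculation; two reaction energies within 1.0 kcal/mol of each other are too close to call; otherwise the more negative one is named as the lower; what is compared throughout is the electronic reaction energy at B3LYP-D3(BJ)/def2-SVP; right-hand side less left-hand side, taken between the separate, relaxed molecules of the two sides: that is either member's reaction energy.

For the reaction energy in the gas phase the calculation returns -55.0 kcal/mol for the methoxy member and -60.1 kcal/mol for the methoxymethyl member; the two differ by 5.1 kcal/mol, with the methoxymethyl member the lower.

The methoxy member has a reaction energy of -53.9 kcal/mol in a conductor-like polarizable continuum model of toluene, the methoxymethyl member one of -59.1 kcal/mol; the methoxymethyl member's reaction energy is the lower of the two, by 5.2 kcal/mol.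

Run the methoxymethyl member's reaction forwards and the methoxy member's backwards, on paper: the energy of that exchange is the methoxymethyl member's reaction energy less the methoxy member's.

On going from the gas phase to the conductor-like model of toluene the reaction energy of the methoxy member shifts by +1.1 kcal/mol, the one of the methoxymethyl member by +1.0 kcal/mol; that takes the difference from -5.1 kcal/mol to -5.2 kcal/mol: a change of 0.1 kcal/mol.

From 157 reactions of this class 112 pairs were formed and counted: the median sizes are 0.5 kcal/mol for the shift of a reaction energy and 0.2 kcal/mol for the change of a difference; in eight pairs out of ten the change stays at 0.4 kcal/mol or less; for the 92 pairs that can be ranked in the gas phase, the ranking in the conductor-like model of toluene is the same in 87, reversed in none and too close to call in 5; this pair was itself counted for the class.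

Looking ahead to the next pair of this class, take the difference as it stands in the gas phase and use that value in the conductor-like model of toluene: eight pairs out of ten stay within 0.4 kcal/mol; the ranking is kept in 87 of 92 ranked pairs; single reaction energies are shifted at least twice as much, 0.5 kcal/mol against 0.2 kcal/mol in the median; agreement between the two settings is counted; the accuracy of the continuum model is a separate matter.

The rule, applied to this pair, misses by 0.1 kcal/mol, within the 0.4 kcal/mol allowed; and the methoxymethyl member keeps the lower reaction energy from the gas phase to the conductor-like model of toluene.

How often such an estimate holds was counted on some computed cases of the class; for further cases it may hold less often.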